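Begin with the ring of atoms in which the bonds change, and begin it from the drawing: `ClC(Cl)(Cl)[C:5](=[NH:1])[O:8][CH2:3]/[CH:6]=[CH:4]/c1ccncc1>>ClC(Cl)(Cl)[C:5]([NH:1][C@@H:4](c1ccncc1)[CH:6]=[CH2:3])=[O:8]`. Walk along the reactant from N1. N1 is doubly bonded to C5, and C5 carries the trichloromethyl group and O8. O8 is bonded to C3, C3 to C6, and C6 is doubly bonded to C4, which carries the pyridine ring. What has to happen to reach the product? N1-C4 forms and O8-C3 breaks. C5-O8 rises to a double bond and N1-C5 drops to a single bond. At the other end of the chain, C3-C6 rises to a double bond and C6-C4 drops to a single bond. As drawn, from left to right, this step is a [3,3]-sigmatropic rearrangement of an allylic imidate to an amide (the Overman type).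

Now count the reacting atoms at the saddle point: N1, C5, O8, C3, C6 and C4 form a ring of six, in a chair. The saddle point and the minima on both sides were optimised at B3LYP-D3(BJ)/def2-SVP in the gas phase, and every other level you meet here is a single point on those geometries. Two things are open. How high is the barrier? And how far does that number differ from level to level? What follows is electronic energy at B3LYP-D3(BJ)/def2-SVP in the gas phase wherever nothing else is named, with each barrier counted from the reactant at its lowest located minimum. For this saddle point the calculation gives a 30.7 kcal/mol barrier in electronic energy above the reactant at its lowest located minimum at B3LYP-D3(BJ)/def2-SVP in the gas phase.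

What do the other levels give? Keep the basis set, and you have a 35.7 kcal/mol barrier in electronic energy above the reactant at its lowest located minimum at B3LYP/def2-SVP//B3LYP-D3(BJ)/def2-SVP in the gas phase. Change the basis set, and you have a 29.0 kcal/mol barrier in electronic energy above the reactant at its lowest located minimum at B3LYP-D3(BJ)/def2-TZVP//B3LYP-D3(BJ)/def2-SVP in the gas phase. Another name comes next, with a 33.6 kcal/mol barrier in electronic energy above the reactant at its lowest located minimum at PBE0-D3(BJ)/def2-TZVP//B3LYP-D3(BJ)/def2-SVP in the gas phase. Two levels remain. One of them carries a 38.9 kcal/mol barrier in electronic energy above the reactant at its lowest located minimum at M06-2X/6-31G(d)//B3LYP-D3(BJ)/def2-SVP in the gas phase. The other carries a 38.9 kcal/mol barrier in electronic energy above the reactant at its lowest located minimum at M06-2X/def2-TZVP//B3LYP-D3(BJ)/def2-SVP in the gas phase.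

Now turn to the other end of the path. What separates the product from the reactant? The calculation starts you off with a reaction energy of -15.2 kcal/mol in electronic energy between the reactant and the product, each at its lowest located minimum at B3LYP-D3(BJ)/def2-SVP in the gas phase. In the same order as before, you then meet a reaction energy of -12.2 kcal/mol in electronic energy between the reactant and the product, each at its lowest located minimum at B3LYP/def2-SVP//B3LYP-D3(BJ)/def2-SVP in the gas phase. Then comes a reaction energy of -13.5 kcal/mol in electronic energy between the reactant and the product, each at its lowest located minimum at B3LYP-D3(BJ)/def2-TZVP//B3LYP-D3(BJ)/def2-SVP in the gas phase. Next stands a reaction energy of -13.9 kcal/mol in electronic energy between the reactant and the product, each at its lowest located minimum at PBE0-D3(BJ)/def2-TZVP//B3LYP-D3(BJ)/def2-SVP in the gas phase. The final pair opens with a reaction energy of -12.5 kcal/mol in electronic energy between the reactant and the product, each at its lowest located minimum at M06-2X/6-31G(d)//B3LYP-D3(BJ)/def2-SVP in the gas phase. It closes with a reaction energy of -12.1 kcal/mol in electronic energy between the reactant and the product, each at its lowest located minimum at M06-2X/def2-TZVP//B3LYP-D3(BJ)/def2-SVP in the gas phase.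

Back to the barrier. What is the difference at each level, counted against the level of the geometries? Keep the order you have used so far. For the entry that heads your list, set against B3LYP-D3(BJ)/def2-SVP, B3LYP/def2-SVP//B3LYP-D3(BJ)/def2-SVP raises the barrier, counted from the reactant at its lowest located minimum, by 5.0 kcal/mol, both in electronic energy in the gas phase. Next, set against B3LYP-D3(BJ)/def2-SVP, B3LYP-D3(BJ)/def2-TZVP//B3LYP-D3(BJ)/def2-SVP lowers the barrier, counted from the reactant at its lowest located minimum, by 1.7 kcal/mol, both in electronic energy in the gas phase. Turning to the third, set against B3LYP-D3(BJ)/def2-SVP, PBE0-D3(BJ)/def2-TZVP//B3LYP-D3(BJ)/def2-SVP raises the barrier, counted from the reactant at its lowest located minimum, by 2.9 kcal/mol, both in electronic energy in the gas phase. Of the remaining two, set against B3LYP-D3(BJ)/def2-SVP, M06-2X/6-31G(d)//B3LYP-D3(BJ)/def2-SVP raises the barrier, counted from the reactant at its lowest located minimum, by 8.2 kcal/mol, both in electronic energy in the gas phase. And at the end of your list, set against B3LYP-D3(BJ)/def2-SVP, M06-2X/def2-TZVP//B3LYP-D3(BJ)/def2-SVP raises the barrier, counted from the reactant at its lowest located minimum, by 8.2 kcal/mol, both in electronic energy in the gas phase.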